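The forecaster thought first of a cycloaddition in which a three-atom unit adds across a carbon-carbon double bond of a six-membered ring. As drawn, the whole step is `CC[C:7]#[N+:3][O-:4].O=C1C=C(F)C(=O)[CH:6]=[CH:9]1>>CC[C:7]1=[N:3][O:4][C@H:6]2C(=O)C(F)=CC(=O)[C@@H:9]12`. The chain C7, N3, O4 carries the formal charges, plus on N3 and minus on O4, and C7 bears the ethyl group. C6 and C9 are the two ring carbons that carry hydrogen next to each other, and each of them is joined to a carbonyl carbon. The fluorine stands on the other double bond of that ring. To fix the names, partner A is `CC[C:7]#[N+:3][O-:4]`, which bears N3, O4 and C7, and partner B is `O=C1[CH:9]=[CH:6]C(=O)C(F)=C1`, which bears C6 and C9.

What has to happen can be read from the drawings. C7-C9 forms and O4-C6 forms, and with these a new ring of five atoms is fused onto the six-membered one.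

How would the two molecules meet? The forecaster reasoned that the two carbonyl groups and the fluorine would pull electron density out of the alkene and would push its empty orbital down. It thought that the alkyl-bearing partner would act as the nucleophile, so the filled orbital of that partner should pair with the empty orbital of the ring. The forecaster concluded that C7 would be the more committed end. It expected the carbon-carbon contact at the saddle point to be the closer of the two, and it expected the oxygen-carbon contact to be noticeably longer.

Where on the path would the saddle point lie? The forecaster argued that the ring would have no special stabilisation to give up, so the reaction should release a good deal of energy. From this it expected an early transition state with the new ring still open.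

How high would the climb be? The forecaster judged that additions of this kind should be easy, and that the flanking carbonyl groups and the fluorine should make this one easier than the addition to a plain alkene.

Now to the optimised saddle point, where the reacting atoms form a ring of five atoms. It is a true saddle point with a single imaginary frequency of 391i cm-1, and along the path the bonds change in one stage.

The carbon-carbon contact comes next. The optimised structure has C7-C9 measuring 2.12 Å at the transition state, on the way to C7-C9 measuring 1.53 Å at the product end of the path. The blind forecast of 2.20 Å for C7-C9 at the transition state came out 0.08 Å too long, which counts as a hit.

Then the contact of the oxygen. The same geometry shows O4-C6 measuring 2.24 Å, against O4-C6 measuring 1.46 Å at the product end of the path. On this distance, the blind forecast of 2.45 Å for O4-C6 at the transition state came out 0.21 Å too long.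

How far have the bonds come? A word on the measures: bond orders are Wiberg bond orders in the IAO basis and charges are IAO charges, at B3LYP-D3(BJ)/def2-SVP. By these measures C7-C9 has made 35% of its change in bond order at the transition state, and O4-C6 has made 27% of its change in bond order. For the pair, the two forming bonds have made 31% of their change in bond order on average. The bonds that give way stand at a bond order of 2.08 for C7-N3, a bond order of 1.49 for C9-C6 and a bond order of 1.40 for N3-O4. As for the place of the saddle point on the path, the blind forecast that the transition state would be early holds: this is an early transition state.

Which way does charge flow? In the calculation partner A has given up 0.10 e of charge at the transition state. Among the frontier orbitals, the gap from the HOMO of partner B to the LUMO of partner A at B3LYP-D3(BJ)/def2-SVP, 8.3 eV, is larger than the gap from the HOMO of partner A to the LUMO of partner B at B3LYP-D3(BJ)/def2-SVP, 2.9 eV.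

The energies remain. For all of them, the level is ωB97M-V/def2-TZVP//B3LYP-D3(BJ)/def2-SVP in the gas phase and the energies are given in electronic energy, unless something else is named; a barrier is counted from the separated molecules. The step ends with a -42.1 kcal/mol reaction energy in electronic energy between the separate, relaxed molecules of the two sides at ωB97M-V/def2-TZVP//B3LYP-D3(BJ)/def2-SVP in the gas phase.

What does the climb consist of? At the level of the geometry, the 20.0 kcal/mol of electronic energy to distort partner A, the 5.3 kcal/mol of electronic energy to distort partner B and the electronic interaction energy of -23.5 kcal/mol between them add up to the barrier of 1.8 kcal/mol in electronic energy above the separated molecules at B3LYP-D3(BJ)/def2-SVP in the gas phase.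

The refined energy yields a barrier of 6.8 kcal/mol in electronic energy above the separated molecules at ωB97M-V/def2-TZVP//B3LYP-D3(BJ)/def2-SVP in the gas phase. The blind forecast of 9.0 kcal/mol for the barrier in electronic energy above the separated molecules at ωB97M-V/def2-TZVP//B3LYP-D3(BJ)/def2-SVP in the gas phase came out 2.2 kcal/mol too high.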